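Bonds to make and break in `C[c:5]1nc[cH:9][n:2][n:7]1.CS[C:6]#[CH:3]>>CS[c:6]1[cH:9]cn[c:5](C)[cH:3]1.[N:2]#[N:7]`: C5-C3 and C9-C6 form, C5-N7 and N2-C9 break. On the left stands the six-membered ring `C[c:5]1nc[cH:9][n:2][n:7]1`, with three nitrogens, N2 and N7 bonded to each other, and the methyl group on C5. Beside it is the alkyne `[CH:3]#[C:6]SC`, with sulfur on C6 and hydrogen on C3. On the right, N2 and N7 have left as `N#N`, and `CS[c:6]1[cH:9]cn[c:5](C)[cH:3]1` is a new six-membered ring with one nitrogen, where C3 stands between C5 and C6 and C6 is bonded to C9.

What I want to pin down: how high is the saddle point between these two sides? And when I write down "the barrier", which kind of energy do I mean, and counted from where?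

As drawn, from left to right, this step is a Diels-Alder reaction of a triazine or pyridazine with an alkyne in which dinitrogen leaves in the same kinetic step. From the saddle point the path followed at this level leads down to the aromatic ring and dinitrogen and passes the bicyclic adduct's geometry without stopping at a minimum.

All the barriers below belong to one saddle point, so I'll keep the labels on them straight. Base convention for these notes: the setting, unless another is named: electronic energy, ωB97M-V/def2-TZVP//B3LYP-D3(BJ)/def2-SVP, the gas phase; a barrier is measured from the separated molecules. The starting entry is the bare electronic energy, where the calculation places a 22.2 kcal/mol barrier in electronic energy above the separated molecules at ωB97M-V/def2-TZVP//B3LYP-D3(BJ)/def2-SVP in the gas phase.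

Now I go through the kinds of energy in turn. Zero-point energy is the vibrational energy that a molecule holds even in its lowest vibrational state. With that term included, the entry becomes a 23.1 kcal/mol barrier in electronic energy with zero-point energy above the separated molecules at ωB97M-V/def2-TZVP//B3LYP-D3(BJ)/def2-SVP in the gas phase. Enthalpy is the next stop, with a 22.4 kcal/mol barrier in enthalpy above the separated molecules at ωB97M-V/def2-TZVP//B3LYP-D3(BJ)/def2-SVP in the gas phase. Free energy comes after that, and the calculation has a 36.5 kcal/mol barrier in free energy (harmonic, 1 atm) above the separated molecules at ωB97M-V/def2-TZVP//B3LYP-D3(BJ)/def2-SVP in the gas phase. Treating the low modes after Grimme brings a 36.7 kcal/mol barrier in free energy (low modes after Grimme, 1 atm) above the separated molecules at ωB97M-V/def2-TZVP//B3LYP-D3(BJ)/def2-SVP in the gas phase. Changing the standard state gives a 34.6 kcal/mol barrier in free energy (harmonic, 1 M) above the separated molecules at ωB97M-V/def2-TZVP//B3LYP-D3(BJ)/def2-SVP in the gas phase. With the Grimme treatment at that standard state, the entry is a 34.8 kcal/mol barrier in free energy (low modes after Grimme, 1 M) above the separated molecules at ωB97M-V/def2-TZVP//B3LYP-D3(BJ)/def2-SVP in the gas phase.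

Next, the zero. Two partners offer two starting points. Counting from the complex, the calculation has a 26.7 kcal/mol barrier in electronic energy above the complex of the two partners at ωB97M-V/def2-TZVP//B3LYP-D3(BJ)/def2-SVP in the gas phase. Zero-point energy makes that a 27.0 kcal/mol barrier in electronic energy with zero-point energy above the complex of the two partners at ωB97M-V/def2-TZVP//B3LYP-D3(BJ)/def2-SVP in the gas phase. Enthalpy gives a 25.6 kcal/mol barrier in enthalpy above the complex of the two partners at ωB97M-V/def2-TZVP//B3LYP-D3(BJ)/def2-SVP in the gas phase. For free energy, I note a 30.5 kcal/mol barrier in free energy (harmonic, 1 M) above the complex of the two partners at ωB97M-V/def2-TZVP//B3LYP-D3(BJ)/def2-SVP in the gas phase. The Grimme treatment gives a 28.9 kcal/mol barrier in free energy (low modes after Grimme, 1 M) above the complex of the two partners at ωB97M-V/def2-TZVP//B3LYP-D3(BJ)/def2-SVP in the gas phase.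

How far apart do the two zeros lie? On the double-zeta numbers, counted from the complex of the two partners the barrier in electronic energy at B3LYP-D3(BJ)/def2-SVP in the gas phase is 6.2 kcal/mol higher than counted from the separated molecules. One caution: in a basis of this size each partner borrows the other's basis functions once the two are close, which lowers the complex and the transition state by a few kcal/mol against the separated molecules (basis-set superposition).

Last question: where does the step lead? The step has a -96.3 kcal/mol reaction energy in electronic energy between the minima at the two ends of the path at B3LYP-D3(BJ)/def2-SVP in the gas phase. The step shows a -98.7 kcal/mol reaction energy in electronic energy between the minima at the two ends of the path at ωB97M-V/def2-TZVP//B3LYP-D3(BJ)/def2-SVP in the gas phase.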